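I read the bonds that change off the drawing: `[H]/N=[C:9]([C:3](=O)[CH3:1])\[CH:2]=[N:6]/[H]>>O=[C:3]=[CH2:1].N=[C:9]=[CH:2][NH2:6]`. The reactant is one chain. An acetyl group hangs on C9, C9 carries an imine nitrogen of its own, and C9 is also bonded to C2, the carbon of a second imine group that ends in N6. Two bonds break, C1-H1 and C3-C9. One bond forms, N6-H1. The acetyl part leaves as a ketene. The rest keeps both nitrogens and now holds the former H1 on N6. I count the reacting atoms round: H1, C1, C3, C9, C2, N6, a ring of six atoms at the transition state. For the far side of the path I note that at the product end of the path the product molecules lie side by side in one complex.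

Bond by bond, the Wiberg order (IAO basis, at B3LYP-D3(BJ)/def2-SVP) at the reactant end of the path, then at the transition state, then at the product end: N6-H1 0.00, 0.41, 0.92; C1-H1 0.95, 0.50, 0.00; C3-C9 0.96, 0.21, 0.00; C1-C3 1.01, 1.31, 1.78; C9-C2 1.02, 1.47, 1.75; C2-N6 1.97, 1.33, 1.09.

The three bonds that form or break all lie in that ring, and C3-C9 shares no atom with the two bonds to H1. For these three, the synchronicity at the transition state is 0.82: it is counted only over the bonds that form or break (N6-H1, C1-H1 and C3-C9), not over those that only change their order, and 1 would mean that all of them have gone through the same share of their change in bond order. H1 is the methyl hydrogen of the acetyl group, and it sits between C1 and N6. On the motion at the saddle point I take what the frequency calculation finds: the transition state has a single imaginary frequency of 1479i cm-1; of the stretching of the three forming and breaking bonds in that mode N6-H1 and C1-H1 make up the largest shares, 50% and 50%.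

In e, and in the order reactant end of the path, transition state, product end, the named atoms bear these IAO charges, at B3LYP-D3(BJ)/def2-SVP: H1 0.15, 0.20, 0.25; C1 -0.43, -0.50, -0.52; C3 0.37, 0.41, 0.44; C9 0.09, 0.10, 0.12; C2 0.00, -0.09, -0.15; N6 -0.37, -0.50, -0.50.

N6 is the terminal imine nitrogen, bonded to C2 and to a hydrogen of its own. I commit to that atom next: among the named atoms N6 has become more negative by 0.13 e on the way to the transition state, more than any other. N6 is one end of the N6-H1 bond, the same bond that the imaginary mode names, and C1-H1 meets it at H1. Across the named atoms of the ring, most of the shift in charge on the named atoms is done by the transition state. What does it cost to carry H1 over to N6 and to part C3 from C9? For this step the calculation gives a 79.1 kcal/mol barrier in electronic energy above the minimum at the reactant end of the path at ωB97M-V/def2-TZVP//B3LYP-D3(BJ)/def2-SVP in the gas phase.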